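`C[SiH:1](C)[CH2:4][C:2](C1CCCC1)=[O:3]`

Notes to self, straight from the drawing: a dimethylsilyl group sits on the methylene carbon C4, and right next to C4 stands the carbonyl carbon C2, which bears a cyclopentyl ring: `C[SiH:1](C)[CH2:4][C:2](C1CCCC1)=[O:3]>>C[SiH:1](C)[O:3][C:2](C1CCCC1)=[CH2:4]`. As drawn, from left to right, this step is a 1,3-shift of a silyl group from carbon to oxygen.

Left side first. This molecule is a ketone, with O3 doubly bonded to C2 and bonded to nothing else. C4 carries two hydrogens, and its other two partners are Si1 and C2. Si1 has four partners: C4, two methyl groups and one hydrogen.

Right side now. This molecule is a silyl enol ether. O3 has two partners, C2 and Si1. C4 is a terminal methylene end, with C2 as its one partner besides its two hydrogens. Si1 carries O3, the two methyl groups and its hydrogen.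

The new bond on the product side is Si1-O3. The bond that is gone is Si1-C4: silicon passes from C4 to O3. C4-C2 rises to a double bond. C2-O3 drops to a single bond.

Only the level of the energy changes: the geometries are those of B3LYP-D3(BJ)/def2-SVP; electronic energies in the gas phase are used throughout; reaction energies are differences between the reactant and the product, each at its lowest located minimum. This step's reaction energy reads -7.1 kcal/mol at B3LYP-D3(BJ)/def2-SVP and -9.1 kcal/mol at ωB97M-V/def2-TZVP: a shift of -2.0 kcal/mol. For this class (203 counted steps), the median shift is -1.8 kcal/mol, with eight of ten between -2.6 kcal/mol and -0.4 kcal/mol; this step, one of those counted, lies inside that span. For a further step in this class, the estimate of the reaction energy at ωB97M-V/def2-TZVP is the value at B3LYP-D3(BJ)/def2-SVP less 1.8 kcal/mol, usually to within 1.4 kcal/mol, as far as that span reaches from the median; that margin is on the change of level alone. This step by the rule: -7.1 kcal/mol less 1.8 kcal/mol comes to -8.9 kcal/mol; at ωB97M-V/def2-TZVP the calculation gives -9.1 kcal/mol, 0.2 kcal/mol away, inside the margin.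

How often such an estimate holds was counted on some computed cases of the class; for further cases it may hold less often.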